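`C[C:1](=[O:6])[O:2][CH2:4][CH2:8]c1ccco1`

Study notes, furan acetate. Structures first. C8 carries H8 and a furan ring, joined at the ring carbon next to the ring oxygen. C4 is the methylene beside it, and it carries the ester oxygen O2. O2 sits on C1, the acetyl carbon, which also holds the methyl group and the carbonyl oxygen O6. The step as drawn: `C[C:1](=[O:6])[O:2][CH2:4][CH2:8]c1ccco1>>C[C:1]([OH:6])=[O:2].c1coc([CH:8]=[CH2:4])c1`. The step drawn here, read from left to right, is an ester pyrolysis (syn elimination of an acid from a carboxylic or carbonic ester).

Reading the drawing, H8-O6 forms, while H8-C8 and C4-O2 break. C8-C4 rises to a double bond, O2-C1 rises to a double bond, and C1-O6 drops to a single bond. The atoms H8, O6, C1, O2, C4 and C8 make up a ring of six atoms at the transition state. The right side shows an acid with the former H8 on O6, and a furan with C8 and C4 as its alkene arm.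

From these structures the forecaster mistakenly pictured positive charge building up at C8, whereas in an ester pyrolysis it builds up at the carbon that loses the ester oxygen, here C4. The forecaster reasoned that the furan ring should stabilise that supposed charge at C8 and that the new C8-C4 double bond should gain conjugation with the ring. It reasoned that both effects would lower the barrier below that of the unsubstituted ethyl ester. The forecaster expected H8-C8 to change first and H8-O6 to complete only afterwards. It reasoned that bond breaking and making would overlap heavily, so the transition state should sit roughly midway. The forecaster concluded that a single transition state with no intermediate would carry the whole path in one stage.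

Now the path. Energies are given in electronic energy at B3LYP-D3(BJ)/def2-SVP in the gas phase, unless something else is named, and a barrier is counted from the minimum at the reactant end of the path. Also, the charges are IAO charges and the bond orders are of Wiberg's kind, in the IAO basis.

Where does the transition state lie? The transition state comes at 49% of the stretch of the path in which the bonds change. The atoms to watch there are H8, between C8 and O6, and the pair C4 and O2: at 49% of the stretch of the path in which the bonds change the electronic energy at B3LYP-D3(BJ)/def2-SVP in the gas phase is 45.7 kcal/mol above the minimum at the reactant end of the path, with H8-O6 at 1.24 Å (bond order 0.42), H8-C8 at 1.38 Å (0.40), C4-O2 at 1.87 Å (0.47).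

For the barrier the calculation offers a 50.2 kcal/mol barrier in electronic energy above the minimum at the reactant end of the path at ωB97M-V/def2-TZVP//B3LYP-D3(BJ)/def2-SVP in the gas phase. Beside it stands a 45.7 kcal/mol barrier in electronic energy above the minimum at the reactant end of the path at B3LYP-D3(BJ)/def2-SVP in the gas phase. The blind forecast of 38.0 kcal/mol for the barrier in electronic energy above the minimum at the reactant end of the path at B3LYP-D3(BJ)/def2-SVP in the gas phase lies 7.7 kcal/mol under the calculated value.

H8 is the atom for the next look. H8-C8 is half changed at 47% of the stretch of the path in which the bonds change, and H8-O6 is half changed at 49% of that stretch. The blind forecast that H8-C8 would change before H8-O6 along the path stays open: the calculation does not settle it. The blind forecast that the transition state would be central holds: judged by how far the bond changes have come at the transition state, 53% on average (under 40% early, over 60% late), the transition state is central; the per cent of the stretch says where it lies on the way, which is another measure. The blind forecast that the path would run in one stage holds: along the path the bonds change in one stage.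

Then H8-O6, H8-C8 and C4-O2 once more: at 73% of the stretch of the path in which the bonds change the electronic energy at B3LYP-D3(BJ)/def2-SVP in the gas phase is 33.4 kcal/mol above the minimum at the reactant end of the path, with H8-O6 at 0.99 Å (bond order 0.73), H8-C8 at 1.76 Å (0.09), C4-O2 at 2.04 Å (0.16). At 73% of that stretch the path is not yet at its end: the energy there lies 24.6 kcal/mol above the minimum at the product end of the path. The whole step comes to an 8.8 kcal/mol reaction energy in electronic energy between the minima at the two ends of the path at B3LYP-D3(BJ)/def2-SVP in the gas phase.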